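`CC[C@@:3]1(c2ccncc2)[CH2:8][C:7](=O)[O:6]1>>CC[C:3](c1ccncc1)=[CH2:8].O=[C:7]=[O:6]`

`CC[C@@:3]1(C2CC2)[CH2:8][C:7](=O)[O:6]1>>CC[C:3](C1CC1)=[CH2:8].O=[C:7]=[O:6]`

The two reactions drawn here belong to one class: read from left to right, each is a loss of carbon dioxide from a beta-lactone ([2+2] cycloreversion to an alkene).

The single change between the two structures is the group on C3: the 4-pyridyl member carries a 4-pyridyl group there, the cyclopropyl member a cyclopropyl group. The 4-pyridyl group is a six-membered ring of five carbons and one nitrogen, attached through the carbon opposite the nitrogen. The cyclopropyl group is a three-membered ring of carbons, attached through one of them. Each reactant is built on a four-membered ring of three carbons and one oxygen. Going round that ring, C3 is bonded to O6, O6 to C7, C7 to C8, and C8 back to C3. C7 also bears a carbonyl oxygen outside the ring, C8 is a methylene carbon, and C3 bears an ethyl group beside the varied group. In both reactions C8-C7 breaks and C3-O6 breaks, and no bond forms between atoms that were apart. C8-C3 rises to a double bond, and O6-C7 rises to a double bond. The varied group stands directly on C3, a reacting atom, and its own bonds stay as drawn. The products are carbon dioxide, holding C7 and O6, and an alkene whose methylene end is C8.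

One set of geometries, from B3LYP-D3(BJ)/def2-SVP, serves both kinds of energy, and the harmonic frequencies come from there too; the barriers are given at B3LYP-D3(BJ)/def2-SVP, in the gas phase, all of them; which barrier is the lower is said only for gaps over 1.0 kcal/mol; for either member a barrier is the height above the reactant at its lowest located minimum; to get the zero-point-corrected energy, the harmonic vibrations' zero-point energy is added to the electronic energy.

For the 4-pyridyl member the barrier in electronic energy is 34.5 kcal/mol, for the cyclopropyl member it is 31.4 kcal/mol: the cyclopropyl member has the lower barrier, by 3.1 kcal/mol.

In the zero-point-corrected energy the barrier is 32.3 kcal/mol for the 4-pyridyl member and 29.1 kcal/mol for the cyclopropyl member, a gap of 3.2 kcal/mol with the cyclopropyl member as the lower.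

The 4-pyridyl member's barrier moves by -2.2 kcal/mol from electronic energy to the zero-point-corrected energy, the cyclopropyl member's by -2.3 kcal/mol; taken as the cyclopropyl member's barrier less the 4-pyridyl member's, the gap is -3.1 kcal/mol in electronic energy and -3.2 kcal/mol in the zero-point-corrected energy, a move of 0.1 kcal/mol.

Across 196 counted pairs of 106 reactions in this class, a gap moves by 0.2 kcal/mol in the median where a barrier moves by 2.5 kcal/mol (sizes alone), and by 0.3 kcal/mol or less in eight pairs of ten; counted over the 151 pairs whose gap is called in electronic energy: the same order in the zero-point-corrected energy in 145, the other order in none, too close to call in 6; this pair is one of those counted.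

Where a further pair of the class comes in, the estimate of the gap in the zero-point-corrected energy is the gap in electronic energy, to within 0.3 kcal/mol in eight cases of ten; a single barrier is another matter: its median move, 2.5 kcal/mol, is at least twice the gap's, 0.2 kcal/mol; none of these numbers says how accurate the harmonic treatment is.

The gap of this pair moves by 0.1 kcal/mol, which lies within the 0.3 kcal/mol that covers eight cases of ten; the cyclopropyl member has the lower barrier in electronic energy and in the zero-point-corrected energy alike: the order holds.

How often such an estimate holds was counted on some computed cases of the class; for further cases it may hold less often.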